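The ring of four reacting atoms at the saddle point of this step is read from the reaction as drawn: `C=[C:3](O)[N:1](C)[C:6](=O)[OH:5]>>C[N:1]=[C:6]=O.C=[C:3](O)[OH:5]`. This step is classed by the bonds that change in it: a carbon-oxygen bond forms, a carbon-nitrogen bond breaks, a carbon-oxygen bond breaks and a carbon-nitrogen single bond becomes a double bond; the other members are steps that start from one molecule, taken from two public data sets and computed anew, that share this pattern. The class takes in which changing bonds share an atom and leaves out all else in a structure; in size the members go up to 10 non-hydrogen atoms.

The reactant, `C=[C:3](O)[N:1](C)[C:6](=O)[OH:5]`, is a single open-chain molecule built around N1. Three groups sit on N1: a methyl group, C3 and C6. C6 is the carbon of a carbamic acid unit, and it bears a carbonyl oxygen and the hydroxyl oxygen O5. C3 is an alkene carbon, and it bears a hydroxyl group of its own and a double bond to a methylene end. The reacting atoms lie along the chain O5, C6, N1, C3, and the two ends of that chain are unbonded in the drawing.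

In this step C3-O5 forms between those two ends. N1-C3 breaks and C6-O5 breaks, and the one molecule comes apart into two. N1-C6 rises to a double bond. The first product, `C[N:1]=[C:6]=O`, is methyl isocyanate, in which C6 now bears two double bonds, one to N1 and one to its oxygen, and N1 has lost its link to C3. The second product, `C=[C:3](O)[OH:5]`, is an alkene in which C3 now bears two hydroxyl groups, O5 being the new one, beside its methylene end.

In this class one molecule passes through the saddle point; its barriers here are measured from the minimum at the reactant end of the path, at B3LYP-D3(BJ)/def2-SVP, on that level's own geometries and harmonic frequencies, the gas ideal at 1 atm, 298.15 K. Zero-point energy, thermal enthalpy and entropy all change on the way up; the first two changes, and minus the temperature times the third, make the electronic barrier a free energy of activation. The electronic barrier of this step, 79.3 kcal/mol, becomes 75.7 kcal/mol in free energy: the correction amounts to -3.6 kcal/mol. A lone molecule gives up neither its translation nor much of its rotation on the way up, so the entropy term stays small: -0.4 kcal/mol. Over 134 counted steps of the class: a median correction of -2.9 kcal/mol, -4.4 kcal/mol to -1.5 kcal/mol for four in five; this step's correction lies inside that range. To estimate a further step of this class, take 2.9 kcal/mol off its electronic barrier and expect to be within 1.5 kcal/mol, as for at least four in five counted steps. What the median correction gives here, 76.4 kcal/mol, misses the computed 75.7 kcal/mol by 0.7 kcal/mol: inside the margin.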